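`CC(C)(C(=O)C(F)(F)F)[C:9]#[CH:8].C[S:3][OH:1]>>CC(C)(C(=O)C(F)(F)F)[C:9](=[CH2:8])[S@:3](C)=[O:1]`

`CC(C)(c1cccc(Cl)c1)[C:9]#[CH:8].C[S:3][OH:1]>>CC(C)(c1cccc(Cl)c1)[C:9](=[CH2:8])[S@@:3](C)=[O:1]`

The pair shown is made of two reactions of a single class: from left to right as drawn, a syn addition of a sulfenic acid to an alkyne over five centres, giving the vinyl sulfoxide each time.

One group is exchanged between the two structures: a trifluoroacetyl group in the trifluoroacetyl member, a 3-chlorophenyl ring in the 3-chlorophenyl member. On the left-hand side of each reaction stand two molecules. One is a terminal alkyne, with the triple bond C8-C9 and one hydrogen on C8. The other, common to both members, is a sulfenic acid in which S3 bears a methyl group and O1, and O1 bears H1. The right-hand side of each reaction is a single molecule, the vinyl sulfoxide. It has two bonds that the left-hand side lacks: C8-H1, which gives C8 two hydrogens, and C9-S3, which joins the sulfur to the inner alkyne carbon. O1-H1 is gone. C8-C9 is a double bond on the right-hand side, and the sulfur-oxygen bond, drawn single on the left-hand side, is drawn double on the right-hand side. The exchanged group stands on neither C8 nor C9. On each side it is bonded to a carbon that carries two methyl groups, and that carbon is bonded to C9, which places the group one carbon away from C9.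

Neither kind of energy has structures of its own: structures and harmonic frequencies are those of B3LYP-D3(BJ)/def2-SVP; both reaction energies are defined alike: the difference between the separate, relaxed molecules of the two sides, with the left-hand side subtracted; lower means more negative or less positive, and a lower member is named only where the two differ by more than 1.0 kcal/mol; the level B3LYP-D3(BJ)/def2-SVP and the gas phase are common to the four reaction energies; each free energy is that of ideal gases at 1 atm and 298.15 K; where two molecules become one, the free motion of two is traded for vibration in one, and the entropy so lost puts the reaction energy in free energy above the electronic one. In electronic energy the trifluoroacetyl member shows a reaction energy of -30.8 kcal/mol, the 3-chlorophenyl member one of -27.6 kcal/mol; the difference comes to 3.2 kcal/mol, and the lower value belongs to the trifluoroacetyl member. In free energy, -13.3 kcal/mol is computed as the reaction energy of the trifluoroacetyl member, -10.7 kcal/mol as that of the 3-chlorophenyl member: a difference of 2.6 kcal/mol, and the trifluoroacetyl member lies lower. The difference, the 3-chlorophenyl member's reaction energy less the trifluoroacetyl member's, is itself a reaction energy: that of a formal exchange, the 3-chlorophenyl member's reaction run forwards and the trifluoroacetyl member's run backwards. The trifluoroacetyl member's reaction energy shifts by +17.5 kcal/mol between electronic energy and free energy; the 3-chlorophenyl member's shifts by +16.9 kcal/mol; with its sign, the difference is +3.2 kcal/mol before and +2.6 kcal/mol after the change, 0.6 kcal/mol apart. For 217 pairs from 172 reactions of the class, a reaction energy shifts by 14.9 kcal/mol in the median, a difference by 0.4 kcal/mol (sizes only); eight in ten differences change by 0.8 kcal/mol at most; for the 144 pairs that can be ranked in electronic energy, the ranking in free energy is the same in 135, reversed in none and too close to call in 9; this pair is part of that count. If the pair is a new one of this class, carry the difference in electronic energy over unchanged; eight times out of ten the difference in free energy lies within 0.8 kcal/mol of that; the lower member stays the lower in 135 of 144 pairs that can be ranked; single reaction energies are shifted at least twice as much, 14.9 kcal/mol against 0.4 kcal/mol in the median; the accuracy of the harmonic treatment is not what these counts test. The rule, applied to this pair, misses by 0.6 kcal/mol, within the 0.8 kcal/mol allowed; and the trifluoroacetyl member keeps the lower reaction energy from electronic energy to free energy.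

How often such an estimate holds was counted on some computed cases of the class; for further cases it may hold less often.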